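In `N[N:6]([CH:3]=O)[C:7](=O)O>>O=[CH:7]O.N[N:6]=[C:3]=O`, C7-H3 forms, C3-H3 breaks, N6-C7 breaks and N6-C3 rises to a double bond. Its class: steps of two public data sets, computed anew, in which bonds between the same elements form, break and change their order in the same pattern.

The single reactant, `N[N:6]([CH:3]=O)[C:7](=O)O`, is a hydrazine in which one nitrogen, N6, carries three groups: an amino group, a formyl group attached through C3 and a carboxyl group attached through C7. N6 bears no hydrogen of its own. C3 is the formyl carbon, with a doubly bonded oxygen, the hydrogen H3 and N6 as its neighbours. C7 is the carboxyl carbon, with a doubly bonded oxygen, a hydroxyl group and N6 as its neighbours. The two carbons are linked through N6 alone, and H3 stands three bonds away from C7 along the chain through C3 and N6. No atom of the reactant carries a formal charge as drawn, and neither carbon bears an alkyl or aryl group. The amino group on N6 keeps its bond to N6 and takes no part in the bond changes.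

The reacting atoms are therefore N6, C3, H3 and C7, and at the saddle point they form a ring of four atoms. One molecule gives two. In formic acid, `O=[CH:7]O`, C7 now bears the former H3 where N6 stood, and its two oxygens stay in place. In the amino isocyanate `N[N:6]=[C:3]=O`, C3 now bears two double bonds, one to N6 and one to its oxygen, and N6 bears the amino group and C3.

Geometries from B3LYP-D3(BJ)/def2-SVP; on them electronic energies in the gas phase, barriers from the minimum at the reactant end of the path. This step's barrier reads 80.5 kcal/mol at M06-2X/def2-TZVP and 78.4 kcal/mol at ωB97M-V/def2-TZVP, a move by -2.1 kcal/mol. For that change the class's median is -1.1 kcal/mol over 86 steps computed alike; eight of ten lie between -2.0 kcal/mol and -0.3 kcal/mol; this step lies under the lower end of that span. Add the class's median to a barrier at M06-2X/def2-TZVP: in eight of ten or more of these steps the sum lay within 0.9 kcal/mol of the barrier at ωB97M-V/def2-TZVP; on a next step of the class allow for as much. For this step the sum is 79.4 kcal/mol and the barrier at ωB97M-V/def2-TZVP 78.4 kcal/mol: 1.0 kcal/mol apart, outside the allowance; without the median added the miss is 2.1 kcal/mol; this step is one of the 86 steps counted.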